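The groups on the reacting atoms can be read straight from the drawing: `Cl[C:9]#[N+:8][O-:5].O=C1C=CC(=O)N1C[CH:3]=[CH2:6]>>O=C1C=CC(=O)N1C[C@@H:3]1[O:5][N:8]=[C:9](Cl)[CH2:6]1`. The step drawn here, read from left to right, is a 1,3-dipolar cycloaddition of a nitrile oxide to an alkene.

The nitrile oxide is `[O-:5][N+:8]#[C:9]Cl`, a chain of three atoms, C9, N8 and O5, with a chlorine on C9. Chlorine is the one group it carries. C9 is triply bonded to N8, and N8 is singly bonded to O5. As drawn, N8 has a formal plus charge and O5 a formal minus charge.

The alkene is `[CH2:6]=[CH:3]CN1C(=O)C=CC1=O`. Its double bond runs between C3 and C6. C6 is a bare methylene end, with two hydrogens and no other group. C3 bears one hydrogen and a methylene link, and that link leads to the nitrogen of a five-membered imide ring. In that ring the nitrogen stands between two carbonyl groups, and the two carbonyl carbons are joined through a second carbon-carbon double bond. This ring double bond carries no label and stands unchanged in the product. The imide ring sits one atom away from C3, with the methylene link between them.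

Two new bonds join the two molecules. C9-C6 forms, a new carbon-carbon bond between the chlorine-bearing carbon and the methylene end. O5-C3 forms, a new carbon-oxygen bond. C6-C3 drops to a single bond, and C9-N8 drops from a triple to a double bond.

The product has one new five-membered ring, running through C3, O5, N8, C9 and C6. C9 keeps its chlorine, C6 is now a ring methylene, C3 bears O5 and the link to the imide, and the formal charges are gone.

Both barriers are electronic energies in the gas phase, counted from the complex of the two partners, on geometries from B3LYP-D3(BJ)/def2-SVP. From the separated molecules this step's barrier at B3LYP-D3(BJ)/def2-SVP reads 1.1 kcal/mol; they first bind to a complex 8.6 kcal/mol below them, and from that complex the barriers here are counted. Keep basis-set superposition in mind: with a double-zeta basis, partners that sit close use each other's basis functions, so the complex and the saddle point both come out a few kcal/mol too low relative to the separated molecules. The barrier of this step: 9.7 kcal/mol at B3LYP-D3(BJ)/def2-SVP; 10.6 kcal/mol at B3LYP-D3(BJ)/def2-TZVP; the move, +0.9 kcal/mol. Over 1,474 steps of the class, computed alike, that change has a median of +0.7 kcal/mol; its middle eight tenths run from +0.1 kcal/mol to +1.2 kcal/mol: this step lies inside that span. A next step of this class computed alike: its barrier at B3LYP-D3(BJ)/def2-SVP plus the class's median, give or take 0.6 kcal/mol, is what to expect at B3LYP-D3(BJ)/def2-TZVP: it held in eight of ten or more of these steps. This step's own sum, 10.4 kcal/mol, misses its barrier at B3LYP-D3(BJ)/def2-TZVP by 0.2 kcal/mol: within the allowance; with nothing added the two barriers lie 0.9 kcal/mol apart; this step is itself among the 1,474 steps counted.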